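`CC[S:2][O:6][CH2:1][C:5]#[C:8]c1ccccc1`

The bond C8-S2 has to form and the bond C1-O6 has to break. As drawn, the change runs `CC[S:2][O:6][CH2:1][C:5]#[C:8]c1ccccc1>>CC[S@@:2](=[O:6])[C:8](c1ccccc1)=[C:5]=[CH2:1]`. As drawn, from left to right, this step is a [2,3]-sigmatropic rearrangement of a propargylic sulfenate to an allenyl sulfoxide.

In the reactant, S2 carries the ethyl group and O6; O6 is joined to the methylene carbon C1; C1 is joined to C5; and C5 is triply bonded to C8, which bears the phenyl ring. In the product, S2 carries the ethyl group, O6 and the new partner C8, and the link from O6 to C1 is gone. O6-S2 rises to a double bond. C5-C1, drawn single on the left, rises to a double bond. C8-C5, drawn triple on the left, stands as a double bond on the right, so C8, C5 and C1 form a chain of two adjacent double bonds. At the transition state the reacting atoms S2, O6, C1, C5 and C8 form a ring of five atoms.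

How high does that saddle point lie? From which starting point is its height counted? And how far does the number move when the same geometries are taken to other levels of theory?

What follows is electronic energy at ωB97M-V/def2-TZVP on geometries from B3LYP-D3(BJ)/def2-SVP in the gas phase wherever nothing else is named, with each barrier counted from the reactant at its lowest located minimum. The step meets a barrier of 22.9 kcal/mol in electronic energy above the reactant at its lowest located minimum at ωB97M-V/def2-TZVP//B3LYP-D3(BJ)/def2-SVP in the gas phase.

The minimum at the reactant end of the path is a starting point of its own. That starting point carries a barrier of 22.9 kcal/mol in electronic energy above the minimum at the reactant end of the path at ωB97M-V/def2-TZVP//B3LYP-D3(BJ)/def2-SVP in the gas phase.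

Next comes the level of theory. The geometries stay as they are, and only the energy evaluated on them changes. On the geometries optimised at B3LYP-D3(BJ)/def2-SVP, the saddle point's and those of the minima on both sides, the barrier in electronic energy above the reactant at its lowest located minimum in the gas phase comes to 21.7 kcal/mol at B3LYP-D3(BJ)/def2-SVP, 24.6 kcal/mol at B3LYP/6-31G(d), 16.9 kcal/mol at B3LYP-D3(BJ)/def2-TZVP, 25.6 kcal/mol at ωB97X-D/6-311+G(d,p) and 22.9 kcal/mol at ωB97M-V/def2-TZVP. The level that supplied the geometries serves as the reference for three comparisons. In the first comparison, set against B3LYP-D3(BJ)/def2-SVP, B3LYP/6-31G(d)//B3LYP-D3(BJ)/def2-SVP raises the barrier, counted from the reactant at its lowest located minimum, by 2.9 kcal/mol, both in electronic energy in the gas phase. In the second, set against B3LYP-D3(BJ)/def2-SVP, B3LYP-D3(BJ)/def2-TZVP//B3LYP-D3(BJ)/def2-SVP lowers the barrier, counted from the reactant at its lowest located minimum, by 4.8 kcal/mol, both in electronic energy in the gas phase. In the third, set against B3LYP-D3(BJ)/def2-SVP, ωB97X-D/6-311+G(d,p)//B3LYP-D3(BJ)/def2-SVP raises the barrier, counted from the reactant at its lowest located minimum, by 3.9 kcal/mol, both in electronic energy in the gas phase.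

Where does the step lead? The path ends at the allenyl sulfoxide `C=C=C(c1ccccc1)[S@](=O)CC`. The step has a reaction energy of -2.2 kcal/mol in electronic energy between the minima at the two ends of the path at ωB97M-V/def2-TZVP//B3LYP-D3(BJ)/def2-SVP in the gas phase. The same path has a reaction energy of 6.4 kcal/mol in electronic energy between the minima at the two ends of the path at B3LYP-D3(BJ)/def2-SVP in the gas phase.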